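How far along its path does the saddle point of this ring closure lie, and where does that stand among steps of its kind?

Let us begin with the groups on the reacting atoms in the step as drawn, `COC(=O)[C:2](/[CH:1]=[CH:5]/OC(C)=O)=[N+:6]=[N-:8]>>COC(=O)[C:2]1=[CH:1][C@@H:5](OC(C)=O)[N:8]=[N:6]1`. C2 carries a methyl ester group: the carbonyl carbon of the ester is bound directly to C2, and a methoxy group completes it. C2 has no hydrogen. It is also the carbon of the diazo unit, joined to N6, and N6 is joined to the terminal N8. As drawn, N6 bears a formal positive charge and N8 a formal negative one. On its other side C2 is joined to C1, a vinyl carbon with one hydrogen. C1 is joined to C5, which carries one hydrogen and an acetoxy group, bound through its oxygen. The reacting atoms thus form a chain, N8, N6, C2, C1, C5, with the terminal nitrogen at one end and the carbon bearing the acetoxy group at the other.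

The step drawn here, read from left to right, is a 1,5-electrocyclisation of a vinyldiazo compound to a 3H-pyrazole.

Now take the bonds one at a time. The new bond is C5-N8: the two ends of the chain join, and that closes the ring. C5-C1, a double bond in the reactant, drops to a single bond. C1-C2, a single bond in the reactant, rises to a double bond. C2-N6, a double bond in the reactant, drops to a single bond. N6-N8 is drawn as a double bond on both sides of the arrow.

The product is `COC(=O)[C:2]1=[CH:1][C@@H:5](OC(C)=O)[N:8]=[N:6]1`, with a five-membered ring. Walk round it from C2: C1, then C5, then N8, then N6, and back to C2. The ester group stays on C2, now a ring carbon next to N6. The acetoxy group stays on C5, now a ring carbon next to N8, and C5 is the one saturated atom of the ring. Neither group changes as drawn. C1 keeps its hydrogen. One molecule goes in and one comes out, and no atom is lost: reactant and product are isomers.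

How far a bond has come means the share that it has made of its change in Wiberg bond order between the path's two ends; energies are electronic, at B3LYP-D3(BJ)/def2-SVP, in the gas phase, counted from the minimum at the reactant end of the path. The barrier comes to 28.8 kcal/mol, the reaction energy to +6.7 kcal/mol. The saddle point has C5-N8 at 2.14 Å (bond order 0.43). There the forming bond has come 41% of its way; in its class, 58 steps computed alike, the median is 41% and eight of ten lie between 38% and 43%: this step lies inside that span. Halved at the median of their reaction energies, -2.4 kcal/mol, these steps show a median of 40% at the saddle points of the half with the lower reaction energies and of 42% in the other half: in this class the bonds have come less far at the saddle points of the steps with the lower reaction energies; this step is of the half with the higher reaction energies. Three classes, computed alike and ordered by their median reaction energies, each with that median and, behind it, the median of how far the bonds have come at its saddle points: 67 steps of the kind a diimide reduction of an alkyne: -89.5 kcal/mol, 15%; 97 steps of the kind a transfer of two hydrogens from an amine borane to a carbonyl group: -15.3 kcal/mol, 38%; this step's own class, 58 steps: -2.4 kcal/mol, 41%. With the geometries unchanged, a better level, ωB97M-V/def2-TZVP, gives this step a reaction energy of -2.4 kcal/mol. Whether the step is uphill or downhill therefore depends on the level. At ωB97M-V/def2-TZVP the median reaction energy for this step's class would be about -9 kcal/mol in place of -2.4 kcal/mol.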